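Student: In the rearrangement of `C=C(OC)OCC(=C)c1ccco1` to `C=C(CCC(=O)OC)c1ccco1`, where along the path does the top of the barrier sit, and how high is it?

Let us start with what the drawing tells us. With labels the reactant is `CO[C:7](=[CH2:9])[O:6][CH2:1][C:3](c1ccco1)=[CH2:8]`. C7 carries a methoxy group, the methylene end C9 through a double bond, and the oxygen O6. O6 is joined to the methylene carbon C1, which is joined to C3. C3 bears a furyl ring and the second methylene end, C8. Going to the product, C9-C8 forms and O6-C1 breaks. C7-O6 rises to a double bond, the carbonyl of the methyl ester. C1-C3 rises to a double bond as well. C9-C7 drops to a single bond, and C3-C8 drops to a single bond. The reacting atoms form a ring of six atoms at the transition state, and its shape is a boat.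

What would somebody say who had only these drawings? The forecaster reasoned that a strong ester carbonyl and a new carbon-carbon single bond would replace weaker bonding, so the transition state should come early. The forecaster argued that the methoxy group would stabilise positive character at C7 as the carbon-oxygen bond loosens, and that the furyl ring would support the departing allyl fragment (probably a mistake, as the ring sits on that fragment's middle carbon, C3, where conjugation helps little). It therefore expected the breaking of O6-C1 to run ahead of the making of C9-C8. The forecaster thought that the reorganisation would be coupled around the whole ring, so the path should pass in one stage. For the height, the forecaster assumed a usual value for a rearrangement of this kind and expected the boat shape to add a penalty.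

Now we walk the path. Two conventions come beforehand: what follows is electronic energy at B3LYP-D3(BJ)/def2-SVP in the gas phase wherever nothing else is named, with each barrier counted from the minimum at the reactant end of the path; and charges are IAO charges and bond orders are Wiberg bond orders in the IAO basis.

Look at the two ends of the ring on the way to the top: at 25% of the stretch of the path in which the bonds change the electronic energy at B3LYP-D3(BJ)/def2-SVP in the gas phase is 17.7 kcal/mol above the minimum at the reactant end of the path, with C9-C8 at 2.52 Å (bond order 0.15), O6-C1 at 1.62 Å (0.74). The summit itself comes out as a barrier of 20.7 kcal/mol in electronic energy above the minimum at the reactant end of the path at B3LYP-D3(BJ)/def2-SVP in the gas phase. On the same geometries a second functional yields a barrier of 25.3 kcal/mol in electronic energy above the minimum at the reactant end of the path at ωB97M-V/def2-TZVP//B3LYP-D3(BJ)/def2-SVP in the gas phase. On the height, then, the blind forecast of 29.0 kcal/mol for the barrier in electronic energy above the minimum at the reactant end of the path at B3LYP-D3(BJ)/def2-SVP in the gas phase lies 8.3 kcal/mol over the calculated value.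

Where does that summit lie? The blind forecast that the transition state would be early holds: judged by how far the bond changes have come, the transition state is early.

Beyond the top, keep your eye on the same two distances, on the product side this time: at 76% of the stretch of the path in which the bonds change the electronic energy at B3LYP-D3(BJ)/def2-SVP in the gas phase is 1.2 kcal/mol above the minimum at the reactant end of the path, with C9-C8 at 1.97 Å (bond order 0.78), O6-C1 at 2.18 Å (0.11).

Do the two bonds change one after the other? In the calculation O6-C1 is half changed at 43% of the stretch of the path in which the bonds change, and C9-C8 is half changed at 52% of that stretch. The blind forecast that O6-C1 would change before C9-C8 along the path has the numbers leaning in its favour: they put O6-C1 ahead, though not by enough on every measure for a firm call.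

That leaves the form of the path as a whole, where the forecast that the path would run in one stage holds: the path has a single stage.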